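Three bonds to settle in `CC[S@@:7]([CH2:2][CH3:5])=[N:6]S(=O)(=O)c1c(F)c(F)c(F)c(F)c1F>>[CH2:5]=[CH2:2].CC[S:7][NH:6]S(=O)(=O)c1c(F)c(F)c(F)c(F)c1F`: H5-N6 forms, H5-C5 breaks, C2-S7 breaks. I read the reactant next. S7 carries two ethyl groups and N6, and N6 carries the sulfonyl group with its pentafluorophenyl ring. H5 sits on C5, the methyl end of one ethyl group, and C2 is the methylene carbon bonded to S7. So H5 passes from C5 to N6, and C2 parts from S7. C5-C2 rises to a double bond, and that is the alkene. S7 keeps the other ethyl group and stays bonded to N6, which now holds the former H5, and S7-N6 drops from a double to a single bond.

As drawn, from left to right, this step is a syn elimination of a sulfilimine over five centres, the nitrogen taking the beta hydrogen, giving an alkene and a sulfenamide.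

Now the geometry. The saddle point and the minima on both sides were optimised at B3LYP-D3(BJ)/def2-SVP, and I hold those structures fixed. Every other level is a single point on them. What barrier does the geometry's own level give? What do the other two levels give? By how much does each differ from the reference?

What follows is electronic energy at B3LYP-D3(BJ)/def2-SVP in the gas phase, with each barrier counted from the reactant at its lowest located minimum, wherever nothing else is named. I begin with the saddle point itself, which stands at a barrier of 23.7 kcal/mol above the reactant at its lowest located minimum, in electronic energy at B3LYP-D3(BJ)/def2-SVP in the gas phase. A single point on the saddle point and the minima gives a barrier of 34.2 kcal/mol above the reactant at its lowest located minimum, in electronic energy at M06-2X/def2-TZVP//B3LYP-D3(BJ)/def2-SVP in the gas phase. The next single point gives a barrier of 31.5 kcal/mol above the reactant at its lowest located minimum, in electronic energy at PBE0-D3(BJ)/def2-TZVP//B3LYP-D3(BJ)/def2-SVP in the gas phase.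

Now the whole step, from the reactant to the alkene and the sulfenamide. I start in the same order, with a 3.5 kcal/mol reaction energy between the separate, relaxed molecules of the two sides, in electronic energy at B3LYP-D3(BJ)/def2-SVP in the gas phase. The first single point yields a 7.0 kcal/mol reaction energy between the separate, relaxed molecules of the two sides, in electronic energy at M06-2X/def2-TZVP//B3LYP-D3(BJ)/def2-SVP in the gas phase. The second yields a 12.7 kcal/mol reaction energy between the separate, relaxed molecules of the two sides, in electronic energy at PBE0-D3(BJ)/def2-TZVP//B3LYP-D3(BJ)/def2-SVP in the gas phase.

I commit to the barriers again and set each single point against the reference. With B3LYP-D3(BJ)/def2-SVP as the reference, M06-2X/def2-TZVP//B3LYP-D3(BJ)/def2-SVP gives a barrier, counted from the reactant at its lowest located minimum, that is 10.5 kcal/mol higher, in electronic energy in the gas phase. Then the remaining one: with B3LYP-D3(BJ)/def2-SVP as the reference, PBE0-D3(BJ)/def2-TZVP//B3LYP-D3(BJ)/def2-SVP gives a barrier, counted from the reactant at its lowest located minimum, that is 7.8 kcal/mol higher, in electronic energy in the gas phase.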